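In `C[C:8]1(C)[CH:5]=[C:9](c2ccc(C#N)cc2)[CH:1]=[CH:3][S:6]1>>C[C:8](C)=[CH:5]/[C:9](c1ccc(C#N)cc1)=[CH:1]\[CH:3]=[S:6]`, the ring carbon C8 carries two methyl groups and is bonded to S6, while C9, two ring atoms along from C8, carries a para-cyanophenyl group. As drawn, from left to right, this step is a six-electron ring opening of a 2H-thiopyran, in which the bond from sulfur to the saturated ring carbon breaks, to an open-chain thiocarbonyl compound with a cis middle double bond.

The ring of the reactant has six atoms: S6, C8, C5, C9, C1 and C3. C8 is the one ring atom with four single bonds. Next to it, C5 bears one hydrogen and is double-bonded to C9. C1 and C3 each bear one hydrogen and share the second ring double bond, and C3 closes the ring by a single bond to S6. S6 has two neighbours, C3 and C8, and no substituent. Reactant and product are both neutral as drawn, with no formal charge on any atom.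

The ring opens at S6-C8, the one bond that breaks, and no bond forms between atoms that were apart. In the same step, the double bonds change places along the chain: C8-C5 rises to a double bond, C5-C9 drops to a single bond, C9-C1 rises to a double bond, C1-C3 drops to a single bond, and S6-C3 rises to a double bond. The open chain ends on one side at C8, now a doubly bonded carbon with its two methyl groups, and on the other at S6, now bonded to C3 alone.

One level throughout, B3LYP-D3(BJ)/def2-SVP, geometries and harmonic frequencies included; 298.15 K, an ideal gas at 1 atm; in this class one molecule passes through the saddle point; each barrier is taken from the reactant at its lowest located minimum. To reach a free energy of activation the electronic barrier is corrected for zero-point energy, for thermal enthalpy and, through minus the temperature times its change, for entropy. This step's barrier goes from 21.7 kcal/mol in electronic energy to 20.1 kcal/mol in free energy: by -1.6 kcal/mol. By itself the entropy term is -0.3 kcal/mol: on one molecule's way to the saddle point, translation and nearly all rotation stay as they were. Over 53 counted steps of the class: a median correction of -1.6 kcal/mol, -2.2 kcal/mol to -1.4 kcal/mol for four in five; this step's correction lies inside that range. To estimate a further step of this class, take 1.6 kcal/mol off its electronic barrier and expect to be within 0.6 kcal/mol, as for at least four in five counted steps. For this step the median correction gives 20.1 kcal/mol, the computed barrier 20.1 kcal/mol: a gap of 0.0 kcal/mol, inside the margin. With the geometries unchanged, a better level, ωB97M-V/def2-TZVP, gives this step an electronic barrier of 30.3 kcal/mol.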